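Start with only what the drawing allows: `C[N:5]1CCc2cc(OCCC3CCCCC3)ccc2C1.[CH3:2][Br:9]>>C[N+:5]1([CH3:2])CCc2cc(OCCC3CCCCC3)ccc2C1.[Br-:9]`. The substrate has a six-membered ring fused to a benzene ring. An ether chain ending in a cyclohexyl ring stands on that benzene ring, and it is drawn unchanged on both sides. N5 carries a methyl group and two ring methylene groups, and one of those methylene groups is bonded directly to the benzene ring. C2 carries three hydrogens and Br9, and nothing else. On the right of the arrow, N5 bears four carbons and a formal positive charge, and Br9 stands alone as bromide. N5-C2 forms and C2-Br9 breaks. We ran OrbMol v2, a neural network potential.

In kind, the step is a displacement of halide from an alkyl halide by a tertiary amine.

What has to be known before anything can be claimed about this step? A drawing gives no distances, so begin with those. The bromomethane has a C2-Br9 distance of 1.94 Å at the reactant end of the path. How far apart do the reacting atoms stand at the saddle point? The optimised structure has lengths of 1.96 Å for N5-C2 and 2.48 Å for C2-Br9 at the transition state. Are the three atoms in a line, or is the arrangement bent? The same structure has an angle N5-C2-Br9 of 179° at the transition state. For the other bond, a reference distance is needed too, and the product has an N5-C2 distance of 1.50 Å at the product end of the path.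

Distances are only one measure. How much of each bond is present at the saddle point? For this question, charges and Wiberg bond orders are those of GFN2-xTB. The transition state carries N5-C2 with a bond order of 0.38 at the transition state, alongside C2-Br9 with a bond order of 0.56.

Which partner gives up charge, and which receives it? In the calculation, the substrate has given up charge at the transition state, and the bromomethane has taken up charge at the transition state.

Structure alone cannot say what remains to be asked: how high is the barrier, and where do the two sides of the arrow stand relative to each other?

Numbers mean free energy (Grimme, 1 atm), gas phase, with barriers from the separated molecules, save where noted. For this step the calculation finds a barrier of 34.3 kcal/mol. Only one starting conformer was followed. The two sides of the arrow are separated by an 88.5 kcal/mol reaction energy, between the separate, relaxed molecules of the two sides. The potential copies ωB97M-V/def2-TZVPD. The uphill reaction energy belongs to the gas phase, where nothing solvates the ions that form; in a polar solvent such an alkylation as a rule runs downhill.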